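The forecaster had the drawn structures, the list of bonds that change, the level and the medium, and it could see no number: no energy, no distance, no charge. The drawing is this: `C[C:7]1=[C:4](C)[C@H:9](Cl)[C:5]1=O>>C[C:7](/[C:4](C)=[CH:9]\Cl)=[C:5]=O`.

The left side is a four-membered ring. Its atoms are C7, C4, C9 and C5. C5 carries the carbonyl oxygen, C9 carries a chlorine and a hydrogen, and C7 and C4 each carry a methyl group, with a double bond joining them. On the right the ring is gone: the chain runs from the oxygen through C5 and C7 to C4 and on to C9, and the chlorine stays on C9. As drawn, from left to right, this step is an electrocyclic ring opening of a cyclobutenone to a vinylketene. Four bonds take part. C5-C9 breaks. C5-C7 rises to a double bond. C4-C9 rises to a double bond. C7-C4 drops to a single bond.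

The forecaster reasoned that the chlorine on C9 would swing outward as the ring opened, and that this would ease the opening, but it mistook the direction: the drawn product has the chlorine cis to C7, which means an inward swing. It reasoned that the two methyl groups should give the transition state mild help. It thought that the carbonyl at C5 should leave the ring ready to open. From these points a barrier somewhat below that of a plain cyclobutene was expected. The forecaster reasoned that C5-C9 would stretch well past an ordinary single bond by the saddle point, and it guessed a distance for that point. The opening was expected to be close to thermoneutral or mildly exothermic. The forecaster concluded that the transition state should be central, with the new double bonds only partly formed.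

Now to the calculation, and to the shape of the path. The path has a single stage. The level is ωB97M-V/def2-TZVP//B3LYP-D3(BJ)/def2-SVP in the gas phase and the energies are given in electronic energy with zero-point energy, unless something else is named; a barrier is counted from the minimum at the reactant end of the path. For the climb out of the ring, the calculation gives a barrier in electronic energy with zero-point energy above the minimum at the reactant end of the path at ωB97M-V/def2-TZVP//B3LYP-D3(BJ)/def2-SVP in the gas phase that comes to 36.5 kcal/mol. The blind forecast of 27.0 kcal/mol for the barrier in electronic energy with zero-point energy above the minimum at the reactant end of the path at ωB97M-V/def2-TZVP//B3LYP-D3(BJ)/def2-SVP in the gas phase came out 9.5 kcal/mol too low. Next comes a reaction energy in electronic energy with zero-point energy between the minima at the two ends of the path at ωB97M-V/def2-TZVP//B3LYP-D3(BJ)/def2-SVP in the gas phase that comes to 6.5 kcal/mol. At this level the opening is endothermic, so the forecast of close to thermoneutral or mildly exothermic came out too low.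

Then the breaking bond itself. Its stretch runs from a C5-C9 distance of 1.57 Å at the reactant end of the path to a C5-C9 distance of 2.17 Å at the transition state. The forecast of 2.12 Å for C5-C9 came out 0.05 Å too short, which counts as a hit.

Bond orders are Wiberg bond orders in the IAO basis and charges are IAO charges, at B3LYP-D3(BJ)/def2-SVP. The carbons of the breaking bond start with a charge of 0.37 e on C5 at the reactant end of the path and a charge of -0.15 e on C9. At the saddle point they carry a charge of 0.41 e on C5 at the transition state and a charge of -0.26 e on C9.

How far have the bonds come at that point? The optimised structure shows a C5-C9 bond order of 0.37, with a C5-C7 bond order of 1.33 and a C4-C9 bond order of 1.33. Beside them stands a C7-C4 bond order of 1.34. C5-C9 has made 63% of its change in bond order. The blind forecast that the transition state would be central does not hold: the saddle point is late.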